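How far along its path does the saddle point of `c1ccc(O[C@@H:3]2[CH2:8][C:2](c3ccccc3)=[N:4]2)cc1>>c1ccc(O/[CH:3]=[N:4]/[C:2](c2ccccc2)=[CH2:8])cc1` lie, and which bonds change on the way there?

Start with the bonds that have to be made and broken. C8-C3 breaks. C8-C2 rises to a double bond. N4-C3 rises to a double bond. C2-N4 drops to a single bond. Of these four, C8-C3 is the one that breaks; the other three join the same pairs of atoms on both sides of the arrow and differ in bond order.

Now the molecules. The reactant, `c1ccc(O[C@@H:3]2[CH2:8][C:2](c3ccccc3)=[N:4]2)cc1`, holds a four-membered ring made of C3, C8, C2 and N4, with one nitrogen among its ring atoms. Walk round that ring: C2 is double-bonded to N4, N4 is singly bonded to C3, C3 is singly bonded to C8, and C8 is singly bonded to C2, which closes it. The product, `[CH2:8]=[C:2](/[N:4]=[CH:3]/Oc1ccccc1)c1ccccc1`, is an open chain. The same four atoms run in the order C3, N4, C2, C8, with a double bond at each end of the chain and a single bond in the middle.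

The step drawn here, read from left to right, is a four-electron ring opening of a 1-azetine.

Take the step atom by atom. C3 carries one hydrogen and the phenoxy group, joined through its oxygen. In the reactant it has four different neighbours, namely that oxygen, the hydrogen, C8 and N4, and it is drawn as a stereocentre with one definite configuration. In the product it has three neighbours: the oxygen, the hydrogen and N4. C8 is an unsubstituted methylene group with two hydrogens. In the reactant it stands between C3 and C2; in the product it is the methylene end of the chain, double-bonded to C2. C2 carries the phenyl group on both sides of the arrow, so that group sits next to both C8 and N4. N4 bears no substituent, and its neighbours are C2 and C3 in both structures. The breaking bond therefore has the phenoxy-bearing carbon at one end and the methylene carbon at the other. Every hydrogen stays on its own carbon, and the phenoxy group on C3 and the phenyl group on C2 travel along with the four atoms whose bonds are reshuffled.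

Counted from the minimum at the reactant end of the path, the energies are electronic, at B3LYP-D3(BJ)/def2-SVP in the gas phase; how far a bond has come is measured by the share made of its change in Wiberg bond order from end to end of the path. 23.8 kcal/mol is the barrier, -9.8 kcal/mol the reaction energy. The saddle point has C8-C3 at 2.07 Å (bond order 0.52). There the breaking bond has come 48% of its way; in its class, 284 steps computed alike, the median is 46% and eight of ten lie between 44% and 50%: this step lies inside that span. Up to a reaction energy of -6.2 kcal/mol, their median, these steps make up the more downhill half, with saddle points at a median of 45%; the other half at 47%: in this class the bonds have come less far at the saddle points of the more downhill steps; this step is of the more downhill half. Its class beside two others computed alike, in the order of their median reaction energies; each gives that median and the median of how far the bonds have come at the saddle points: a 1,3-dipolar cycloaddition of a nitrile sulfide to an alkene, 410 steps: -33.6 kcal/mol, 27%; a Claisen-type [3,3]-sigmatropic rearrangement of an allyl vinyl or allyl aryl ether, sulfide or amine, 2,117 steps: -16.3 kcal/mol, 44%; this step's class, 284 steps: -6.2 kcal/mol, 46%. Within 4 points of the median of this step's class: there lie eight of ten or more of its steps, and so much a next step of the class has to allow for; less far the more downhill that next step is. At the more reliable ωB97M-V/def2-TZVP the median reaction energy for the 1,3-dipolar cycloaddition of a nitrile sulfide to an alkene would be about -44 kcal/mol in place of -33.6 kcal/mol.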